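Cyanomethyl member: `CC(=O)[N-:8]/[N+:6](C)=[N:2]/C.N#CC[C:9]#[CH:5]>>CC(=O)[N:8]1[N:6](C)[N:2](C)[C:9](CC#N)=[CH:5]1`

Methyl member: `CC(=O)[N-:8]/[N+:6](C)=[N:2]/C.C[C:9]#[CH:5]>>CC(=O)[N:8]1[N:6](C)[N:2](C)[C:9](C)=[CH:5]1`

Taken from left to right as drawn, the one reaction is a 1,3-dipolar cycloaddition of an azimine to an alkyne and so is the other.

One change between the two: the group on C9 is a cyanomethyl group in the cyanomethyl member and a methyl group in the methyl member. Left-hand side, both members: the azimine, a chain of three nitrogens. N8 carries the negative formal charge and an acetyl group, N6 carries the positive formal charge and a methyl group, and a double bond joins N6 to N2, which carries a methyl group of its own. Beside it stands the terminal alkyne, with the triple bond C9-C5 and a hydrogen on C5. Right-hand side, both members: one neutral five-membered ring made of N8, N6, N2, C9 and C5. Two bonds are new there, N2-C9 and N8-C5. N2-N6 drops to a single bond, C9-C5 is now a double bond, and no bond is gone outright. The formal charges are gone as well. The varied group sits directly on C9, an atom whose bonds change, on the left-hand side and on the right-hand side. In the cyanomethyl member a methylene carbon is the atom bonded to C9, and the cyano group is bonded to that methylene carbon, one atom away from C9.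

The four reaction energies are electronic energies, computed for the gas phase; for both members the reaction energy is taken between the separate, relaxed molecules of the two sides, right-hand side less left-hand side; the same structures, those optimised at B3LYP-D3(BJ)/def2-SVP, are used at both levels; which member has the lower, that is the more negative, reaction energy is said only for differences above 1.0 kcal/mol.

The cyanomethyl member's reaction energy at M06-2X/def2-TZVP amounts to -64.7 kcal/mol, the methyl member's to -62.0 kcal/mol: a difference of 2.7 kcal/mol, and the cyanomethyl member lies lower.

At ωB97M-V/def2-TZVP, -67.4 kcal/mol is computed as the reaction energy of the cyanomethyl member, -64.5 kcal/mol as that of the methyl member: a difference of 2.9 kcal/mol, and the cyanomethyl member lies lower.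

Run the methyl member's reaction forwards and the cyanomethyl member's backwards, on paper: the energy of that exchange is the methyl member's reaction energy less the cyanomethyl member's.

As the level changes, the cyanomethyl member's reaction energy shifts by -2.7 kcal/mol, the methyl member's by -2.5 kcal/mol: the difference goes from +2.7 kcal/mol to +2.9 kcal/mol, a change of 0.2 kcal/mol.

The count for this class covers 570 pairs built from 377 reactions: a reaction energy shifts by 2.8 kcal/mol in the median, a difference by 0.3 kcal/mol (sizes only); eight in ten differences change by 0.7 kcal/mol at most; a lower member is named at M06-2X/def2-TZVP in 473 pairs; at ωB97M-V/def2-TZVP that member stays lower in 444, gives way in none, and the call is too close in 29; this pair is part of that count.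

For one more pair from the class, take the difference as it stands at M06-2X/def2-TZVP and use that value at ωB97M-V/def2-TZVP: eight pairs out of ten stay within 0.7 kcal/mol; in 444 of the 473 ranked pairs the lower member stays the same; one reaction energy alone shifts by 2.8 kcal/mol in the median, at least double the 0.3 kcal/mol of a difference; the accuracy of either level is not what these counts test.

This pair: a change of 0.2 kcal/mol in the difference, within the 0.7 kcal/mol that covers eight pairs in ten; the ranking is the same both times: the cyanomethyl member lies lower at M06-2X/def2-TZVP and at ωB97M-V/def2-TZVP.

How often such an estimate holds was counted on some computed cases of the class; for further cases it may hold less often.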